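Bonds to track in `CC(C)Oc1ccc(-[n:1]2[n:2][n:5][c:8](C)[n:6]2)cc1>>CC(C)Oc1ccc([N-:1][N+:6]#[C:8]C)cc1.[N:5]#[N:2]`: C8-N5 and N1-N2 have to break, and no pair of atoms that starts unbonded gets joined; C8-N6 and N2-N5 stay as links between the same atoms and end up as triple bonds. The step drawn here, read from left to right, is a loss of dinitrogen from a 2,5-disubstituted tetrazole to a nitrile imine.

Note to self, reactant side, `CC(C)Oc1ccc(-[n:1]2[n:2][n:5][c:8](C)[n:6]2)cc1`: read the ring off the labels and ignore the class name's numbering. The ring has five atoms, four nitrogens and one carbon, and it runs N1, N2, N5, C8, N6 and back to N1. Two ring atoms carry substituents. N1 carries a benzene ring, and that benzene ring has an isopropoxy group, attached through its oxygen, para to N1. C8 carries a methyl group. N2, N5 and N6 carry no substituent and no hydrogen. Going round the ring, N6 alone separates N1 from C8 on one side, and N2 and N5 separate them on the other. The two bonds that break are the ones joining the N2 and N5 pair to the rest of the ring, one at each end of that pair. No formal charge appears anywhere in the reactant as drawn.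

Two molecules come out. One is `[N:5]#[N:2]`: N2 and N5 with a triple bond between them, each now bonded to nothing else. The other is the open chain `CC(C)Oc1ccc([N-:1][N+:6]#[C:8]C)cc1`, which keeps both substituents. New in it are the triple bond C8-N6, a formal positive charge on N6 and a formal negative charge on N1, which now has two neighbours, N6 and the benzene ring. The isopropoxy group and the methyl group are untouched by the step.

B3LYP-D3(BJ)/def2-SVP for energies, geometries and harmonic frequencies alike, an ideal gas at 298.15 K and 1 atm; in this class one molecule passes through the saddle point, and barriers count from the minimum at the reactant end of the path.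

From electronic to Gibbs free energy a barrier adds three changes: zero-point energy, thermal enthalpy, and entropy times minus the temperature.

The barrier goes from 40.1 kcal/mol in electronic energy to 35.9 kcal/mol in free energy: by -4.2 kcal/mol.

One molecule keeps its translation and nearly all its rotation: the entropy term alone comes to -1.2 kcal/mol.

56 reactions counted for the class: a median correction of -4.3 kcal/mol, four in five between -4.9 kcal/mol and -3.9 kcal/mol; here it lies inside that range.

For a further reaction of the class: its electronic barrier less 4.3 kcal/mol, margin 0.6 kcal/mol: enough in at least four of five counted reactions.

Here: 40.1 kcal/mol less 4.3 kcal/mol leaves 35.8 kcal/mol, against 35.9 kcal/mol computed: 0.1 kcal/mol apart, inside the margin.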